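`C=CC[N+:9](=[CH2:7])[O-:6].C/[CH:5]=[CH:8]/C>>C=CC[N:9]1[CH2:7][C@@H:5](C)[C@H:8](C)[O:6]1`

`C=CC[N+:9](=[CH2:7])[O-:6].CO/[CH:8]=[CH:5]/C>>C=CC[N:9]1[CH2:7][C@H:5](C)[C@@H:8](OC)[O:6]1`

Each of the two reactions drawn here, read from left to right, is a 1,3-dipolar cycloaddition of a nitrone to an alkene.

The single change between the two structures stands on C8 of the alkene: the methyl member carries a methyl group there, the methoxy member a methoxy group, joined to C8 through its oxygen. C8 is one of the atoms that gains a bond, and the changed group sits directly on it. The rest of the drawing is shared. Both members start from one nitrone: N9 carries an allyl group, a double bond to the methylene carbon C7 and the oxygen O6, with a formal positive charge on N9 and a formal negative charge on O6. The alkene partner has the double bond C5-C8, and C5 bears a methyl group in both members. In both reactions two bonds form, C7-C5 and O6-C8, and no bond breaks as drawn. C7-N9 drops to a single bond, and C5-C8 drops to a single bond. Each product is a neutral five-membered ring running N9, C7, C5, C8, O6, with the allyl group on N9 and its double bond untouched. The methyl group remains on C5, and C8 keeps the group of its member. C5 and C8 are stereocentres in both products.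

Both members' barriers are counted from the separated molecules; both levels are asked on one set of geometries, optimised at B3LYP-D3(BJ)/def2-SVP; the barriers are told in electronic energy, in the gas phase; gaps of 1.0 kcal/mol or less are left uncalled.

The methyl member comes to a barrier of 17.7 kcal/mol at B3LYP/def2-SVP, the methoxy member to one of 13.7 kcal/mol: the two lie 4.0 kcal/mol apart, and the methoxy member has the lower barrier.

For the methyl member the barrier at B3LYP-D3(BJ)/def2-SVP is 9.6 kcal/mol, for the methoxy member it is 5.9 kcal/mol; between the two lies a gap of 3.7 kcal/mol, the methoxy member being the lower.

The change from B3LYP/def2-SVP to B3LYP-D3(BJ)/def2-SVP moves the methyl member's barrier by -8.1 kcal/mol and the methoxy member's by -7.8 kcal/mol; the gap, the methoxy member's barrier less the methyl member's, goes from -4.0 kcal/mol to -3.7 kcal/mol: a move of 0.3 kcal/mol.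

Taking the counted pairs of the class together, 161 pairs of 208 reactions, a gap moves by 0.6 kcal/mol in the median where a barrier moves by 8.5 kcal/mol (sizes alone), and by 1.1 kcal/mol or less in eight pairs of ten; where the gap is called at B3LYP/def2-SVP, in 95 pairs, the order holds at B3LYP-D3(BJ)/def2-SVP in 84, turns in none and is too close to call in 11; this pair is among those counted.

Where a further pair of the class comes in, the gap at B3LYP/def2-SVP carries over to B3LYP-D3(BJ)/def2-SVP as it is, within 1.1 kcal/mol in eight cases of ten; a single barrier is another matter: its median move, 8.5 kcal/mol, is at least twice the gap's, 0.6 kcal/mol; none of these numbers says how accurate either level is.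

Worked on this pair: a move of 0.3 kcal/mol, within the 1.1 kcal/mol that eight of ten keep; the methoxy member has the lower barrier at B3LYP/def2-SVP and at B3LYP-D3(BJ)/def2-SVP alike: the order holds.

How often such an estimate holds was counted on some computed cases of the class; for further cases it may hold less often.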